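Notes to self, one step, structures first. Reacting atoms and their neighbours, as drawn: `O=C(C[C@@H](C[CH:9]=[O:2])c1ccccc1)Oc1ccc([N+](=O)[O-])cc1.CC1=C(C)N(C)[C:6]N1C.CO>>Cc1c(C)[n+](C)[c:6]([C@@H:9](C[C@H](CC(=O)Oc2ccc([N+](=O)[O-])cc2)c2ccccc2)[O-:2])n1C.CO`. C9 is the aldehyde carbon, double-bonded to O2 and carrying one hydrogen. Next to it sits a methylene group, which joins a carbon bearing a phenyl group and a second methylene group. That second methylene leads on to the nitrophenyl ester. C6 is the carbene carbon, flanked by two ring nitrogens that each carry a methyl group. Those nitrogens belong to a five-membered ring, and its other two carbons carry one methyl group each. Methanol is drawn unchanged on both sides.

The drawing shows an addition of an N-heterocyclic carbene to an aldehyde, with methanol beside the oxygen.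

Which bonds have to change? C9-C6 forms and O2-C9 falls to a single bond. In the product O2 carries a negative formal charge and the ring a positive one.

The forecaster had the structures, the changing bonds, the method and what was asked, and no number. The forecaster reasoned that the single methylene next to C9 left the aldehyde open to attack. It reasoned that the four methyl groups made the carbene strongly nucleophilic, which would favour an easy attack. The forecaster expected the charge separation to be a penalty in the gas phase and to raise the barrier. The forecaster expected the hydroxyl group of the methanol to stabilise the charge on O2. It judged that the poorly stabilised charge would make the transition state compact. The forecaster concluded with one value for the barrier and one for C9-C6 at the saddle point.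

How far apart are the two carbons at the transition state? The computed structure shows C9-C6 at 2.35 Å at the transition state. Compare C9-C6 measuring 1.52 Å at the path's product end. On the distance: the blind forecast of 2.05 Å for C9-C6 in the transition structure ended up 0.30 Å too short.

Next, how much of each bond has changed. GFN2-xTB supplied the Wiberg bond orders. The saddle point shows a C9-C6 bond order of 0.24 in the transition structure, beside an O2-C9 bond order of 1.70.

Now the energy. Gas-phase electronic energy is meant, counted from the starting minimum; in that minimum the molecules lie together as one complex. Both energies and geometries were obtained with OrbMol v2, which is a neural network potential. The potential imitates ωB97M-V/def2-TZVPD. Every electronic energy carries a correction from a small network taught on related steps at the potential's target DFT level.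

How high is the step? The computation yields a 7.9 kcal/mol barrier. The blind guess of 8.0 kcal/mol for the barrier was 0.1 kcal/mol too high. The step closes with a -12.9 kcal/mol reaction energy, between the path's two minima, the products lying together as one complex. A single conformer and arrangement of the partners was followed, and a lower one may exist. A hydrogen bond that is not drawn joins a hydroxyl hydrogen of the methanol to O2 at all three points.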